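Question: how high is the barrier of the step below, and what does that number depend on?

The step is `c1(cc(c(cc1)O)O)-c1c[n:5]c2c(N)nc(nc2n1)N.[CH3:4][Br:6]>>c1c(cc(c(c1)O)O)-c1nc2nc(nc(c2[n+:5]([CH3:4])c1)N)N.[Br-:6]`. In the substrate N5 is a ring nitrogen that bears no hydrogen. Its neighbours are a ring carbon bearing one hydrogen, itself next to the carbon with the dihydroxyphenyl group, and a ring-fusion carbon, itself next to a carbon with an amino group. In the bromomethane, C4 bears three hydrogens and Br6. In the product C4 is bonded to N5, which has a formal positive charge, and Br6 stands alone as bromide. The N5-C4 bond forms and the C4-Br6 bond breaks. What happens here is a substitution of halide by the ring nitrogen of a pyridine-type heteroarene.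

How high does the saddle point stand? In which kind of energy, and counted from what?

One convention serves here: numbers mean gas-phase electronic energy, counted from the separate molecules, unless said otherwise. Both geometries and energies are those of a neural network potential, OrbMol v2. This step has a barrier of 34.7 kcal/mol, in electronic energy, above the separated molecules. One initial conformer lies behind the barrier.

The kind of energy comes next. The treatment of low modes after Grimme gives each vibration an entropy between that of a harmonic oscillator and that of a free rotor, closer to the rotor the softer the vibration, while zero-point energy and enthalpy stay harmonic. With that treatment the calculation places the step at a barrier of 47.2 kcal/mol, in free energy (Grimme's treatment of low modes, at 298 K and 1 atm), above the isolated molecules. The barrier counted from the isolated molecules goes up by 12.5 kcal/mol once free energy is used instead of electronic energy.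

From where is the barrier counted? Two partners stand left of the arrow, and they offer two zeros. Counted the second way, this step has a barrier of 38.6 kcal/mol, in electronic energy, above the partners' complex. From the partners' complex the electronic barrier is 3.9 kcal/mol higher than from the isolated molecules. For free energy on that count, the step has a barrier of 40.4 kcal/mol, in free energy, above the two partners' complex. The potential was fitted to ωB97M-V in def2-TZVPD.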